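The two reactants are `C#[C:9][C:6](=O)C(C)(C)O` and `[CH2:7]=[CH2:1]`. In the first, C6 is a carbonyl carbon. It carries the carbonyl oxygen, a carbon that bears two methyl groups and a hydroxyl group, and the alkynyl carbon C9. C9 is triply bonded to a terminal carbon with one hydrogen. The second reactant is ethylene, whose methylene carbons are C1 and C7.

What must happen to reach the product `C#[C:9][CH2:7][CH2:1][C:6](=O)C(C)(C)O`? The two ethylene carbons end up between C6 and C9. C1-C6 forms and C7-C9 forms, while C6-C9 breaks. C1-C7 drops to a single bond. The reacting atoms C1, C6, C9 and C7 make up a ring of four atoms at the transition state.

What would one expect from the structures alone? The forecaster reasoned that a four-centre exchange of this type could not run smoothly. It reasoned that the bond to be cleaved is strong, so the climb was expected to be very high. The forecaster thought of C6 as the electrophilic centre, so C1 should attach there at the outset. The forecaster argued that an alkynyl fragment would tolerate developing negative charge, so C6-C9 should loosen before C7 commits to C9. The closure of C7-C9 was expected to come in a separate phase, which would give the path two stages through one transition state. The forecaster judged that the transition state would be central, since it thought the strong bond should be stretched on the way to the top.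

Two conventions are needed for the walk along the path. For the energies, energies are given in electronic energy at B3LYP-D3(BJ)/def2-SVP in the gas phase, unless something else is named, and a barrier is counted from the complex of the two partners. For the bonds, by bond order is meant the Wiberg bond order in the IAO basis, by charge the IAO charge.

Where do the four atoms stand on the reactant side of the summit? The thing to look at is the pair of contacts from the ethylene carbons to C6 and C9, next to the bond that joins C6 and C9. In the calculation, 24% into the stretch of the path in which the bonds change, the electronic energy at B3LYP-D3(BJ)/def2-SVP in the gas phase stands at 34.6 kcal/mol above the complex of the two partners; C1-C6 is 2.09 Å long (bond order 0.21), C7-C9 is 2.26 Å long (0.08), C6-C9 is 1.51 Å long (0.94).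

How high is the summit? The path's own top is a barrier in electronic energy above the complex of the two partners at B3LYP-D3(BJ)/def2-SVP in the gas phase that comes to 53.5 kcal/mol. A single-point energy on the same geometry yields a barrier in electronic energy above the complex of the two partners at ωB97M-V/def2-TZVP//B3LYP-D3(BJ)/def2-SVP in the gas phase that comes to 57.6 kcal/mol. On the height: the blind forecast of 65.0 kcal/mol for the barrier in electronic energy above the complex of the two partners at B3LYP-D3(BJ)/def2-SVP in the gas phase lies 11.5 kcal/mol over the calculated value.

Where on the path does that summit lie? The transition state comes at 50% of the stretch of the path in which the bonds change. The blind forecast that the transition state would be central holds: judged by how far the bond changes have come, the transition state is central.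

What do the same three distances look like on the product side? Computed there, 74% into the stretch of the path in which the bonds change, the electronic energy at B3LYP-D3(BJ)/def2-SVP in the gas phase stands at 30.7 kcal/mol above the complex of the two partners; C1-C6 is 1.59 Å long (bond order 0.90), C7-C9 is 1.73 Å long (0.83), C6-C9 is 1.86 Å long (0.36).

Do the bonds change one after the other? For one pair the calculation is definite: along the path C1-C6 changes before C6-C9. As for the other pair, the one that ends at C9, the blind forecast that C6-C9 would change before C7-C9 along the path is one that the numbers lean against: on the product side they put C7-C9 ahead, though not by enough on every measure for a firm call.

How many stages does the path have? Regarding its shape, the forecast that the path would run in two stages does not hold: the path has a single stage.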